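Bonds to make and break in `C[C:12]1=[CH:4][CH2:10][CH2:6][CH:1]=[C:9]1C=O.[CH:3]#[CH:5]>>C[c:12]1[cH:4][cH:10][cH:6][cH:1][c:9]1C=O.[CH2:3]=[CH2:5]`: H10-C3 and H6-C5 form, H10-C10 and C6-H6 break. As drawn, from left to right, this step is a transfer of two hydrogens from a cyclohexadiene to an alkyne, drawn as one step. Reading the labels: the ring of `C[C:12]1=[CH:4][CH2:10][CH2:6][CH:1]=[C:9]1C=O` has six carbons, and C10 and C6 are its two neighbouring methylene carbons. C10 gives up H10 and C6 gives up H6. Both hydrogens land on `[CH:3]#[CH:5]`, one on each carbon: the former H10 on C3, the former H6 on C5. C3-C5 is a triple bond on the left and a double bond in `C=C` on the right. The ring has to change too. As drawn, C12-C4 and C1-C9 are its two double bonds and C10-C6 is a single bond; `C[c:12]1[cH:4][cH:10][cH:6][cH:1][c:9]1C=O` has a benzene ring, with the methyl group still on C12 and the formyl group still on C9.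

The saddle point and the minima on both sides were optimised at B3LYP-D3(BJ)/def2-SVP, and every other level below is a single point on those geometries. Open points: how high does the saddle point stand above the two starting molecules at each level? How far does each single point differ from the geometry's own level? What reaction energy comes with each? Convention for what comes: the level is B3LYP-D3(BJ)/def2-SVP in the gas phase, the energies are given in electronic energy and a barrier is counted from the separated molecules, unless something else is named.

Start at the geometry's own level. The calculation gives a barrier that comes to 24.3 kcal/mol above the separated molecules, in electronic energy at B3LYP-D3(BJ)/def2-SVP in the gas phase. Across the whole step it has a reaction energy that comes to -54.9 kcal/mol between the separate, relaxed molecules of the two sides, in electronic energy at B3LYP-D3(BJ)/def2-SVP in the gas phase.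

Now one functional at a time, and within it one basis set at a time. Keeping the functional of the optimisation and taking a different basis set, the calculation on those geometries yields a barrier that comes to 26.0 kcal/mol above the separated molecules, in electronic energy at B3LYP-D3(BJ)/6-31G(d)//B3LYP-D3(BJ)/def2-SVP in the gas phase. For the two sides, the same single points have a reaction energy that comes to -55.8 kcal/mol between the separate, relaxed molecules of the two sides, in electronic energy at B3LYP-D3(BJ)/6-31G(d)//B3LYP-D3(BJ)/def2-SVP in the gas phase. From B3LYP-D3(BJ)/def2-SVP to B3LYP-D3(BJ)/6-31G(d)//B3LYP-D3(BJ)/def2-SVP the barrier, counted from the separated molecules, rises by 1.7 kcal/mol; both barriers are in electronic energy in the gas phase.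

Next comes a second functional on that same basis set, which brings a barrier that comes to 32.6 kcal/mol above the separated molecules, in electronic energy at M06-2X/6-31G(d)//B3LYP-D3(BJ)/def2-SVP in the gas phase. Its counterpart for the two sides is a reaction energy that comes to -51.3 kcal/mol between the separate, relaxed molecules of the two sides, in electronic energy at M06-2X/6-31G(d)//B3LYP-D3(BJ)/def2-SVP in the gas phase. From B3LYP-D3(BJ)/def2-SVP to M06-2X/6-31G(d)//B3LYP-D3(BJ)/def2-SVP the barrier, counted from the separated molecules, rises by 8.3 kcal/mol; both barriers are in electronic energy in the gas phase.

A third functional comes in on the basis set of the optimisation, and on the same geometries it brings a barrier that comes to 21.4 kcal/mol above the separated molecules, in electronic energy at PBE0-D3(BJ)/def2-SVP//B3LYP-D3(BJ)/def2-SVP in the gas phase. For the two sides there is a reaction energy that comes to -54.9 kcal/mol between the separate, relaxed molecules of the two sides, in electronic energy at PBE0-D3(BJ)/def2-SVP//B3LYP-D3(BJ)/def2-SVP in the gas phase. From B3LYP-D3(BJ)/def2-SVP to PBE0-D3(BJ)/def2-SVP//B3LYP-D3(BJ)/def2-SVP the barrier, counted from the separated molecules, falls by 2.9 kcal/mol; both barriers are in electronic energy in the gas phase.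

The same third functional on a different basis set closes the series with a barrier that comes to 24.5 kcal/mol above the separated molecules, in electronic energy at PBE0-D3(BJ)/def2-TZVP//B3LYP-D3(BJ)/def2-SVP in the gas phase. Alongside it stands a reaction energy that comes to -53.2 kcal/mol between the separate, relaxed molecules of the two sides, in electronic energy at PBE0-D3(BJ)/def2-TZVP//B3LYP-D3(BJ)/def2-SVP in the gas phase. From B3LYP-D3(BJ)/def2-SVP to PBE0-D3(BJ)/def2-TZVP//B3LYP-D3(BJ)/def2-SVP the barrier, counted from the separated molecules, moves by 0.2 kcal/mol: the two values count as about the same; both barriers are in electronic energy in the gas phase. Outside that comparison, ωB97M-V/def2-TZVP, which benchmarks usually find more accurate, gives this step a barrier of 35.1 kcal/mol on the same geometries. For steps of this kind ωB97M-V/def2-TZVP puts the reaction energy about 4 kcal/mol higher than PBE0-D3(BJ)/def2-TZVP does, which would make it about -49 kcal/mol for this step.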